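A: Take `C[C:9](C)([S@@+:3](c1ccoc1)[CH2-:4])[CH3:5]>>c1cc([S:3][CH3:4])co1.C[C:9](C)=[CH2:5]`: H5-C4 has to form, and H5-C5 and C9-S3 have to break.

B: Read the two ends for me.

A: On the left, S3 carries a formal plus charge and is bonded to the furan ring, to C4 and to C9, the central carbon of the tert-butyl group. C4 carries a formal minus charge. H5 is bonded to C5, one of the three methyl carbons on C9. On the right stand two neutral molecules. In `[CH3:4][S:3]c1ccoc1`, C4 is a methyl carbon on S3. In `[CH2:5]=[C:9](C)C`, C5-C9 rises to a double bond.

B: So H5 moves from C5 to C4 within one molecule, and the molecule comes apart at S3.

A: As drawn, from left to right, this step is an alpha',beta elimination of a free sulfonium ylide over five centres, the ylide carbon taking the beta hydrogen, giving an alkene and a sulfide.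

B: Then what stays open? How high is the saddle point? How far does that number depend on the level of theory? Does a solvent move it? Where does the step end in energy?

A: Terms come ahead of any height: the setting, unless another is named: electronic energy, ωB97M-V/def2-TZVP//B3LYP-D3(BJ)/def2-SVP, the gas phase, with a barrier measured from the reactant at its lowest located minimum.

B: And the height in those terms?

A: The calculation arrives at a barrier of 18.8 kcal/mol in electronic energy above the reactant at its lowest located minimum at ωB97M-V/def2-TZVP//B3LYP-D3(BJ)/def2-SVP in the gas phase.

B: That is one number for one saddle point. What do other levels give on unchanged geometries?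

A: On the geometries optimised at B3LYP-D3(BJ)/def2-SVP, the saddle point's and those of the minima on both sides, the barrier in electronic energy above the reactant at its lowest located minimum in the gas phase comes to 8.9 kcal/mol at B3LYP-D3(BJ)/def2-SVP, 10.1 kcal/mol at B3LYP-D3(BJ)/6-31G(d), 17.6 kcal/mol at M06-2X/def2-TZVP and 18.8 kcal/mol at ωB97M-V/def2-TZVP.

B: Against the level of the geometries themselves, what are the shifts?

A: In one case, set against B3LYP-D3(BJ)/def2-SVP, B3LYP-D3(BJ)/6-31G(d)//B3LYP-D3(BJ)/def2-SVP raises the barrier, counted from the reactant at its lowest located minimum, by 1.2 kcal/mol; both barriers are in electronic energy in the gas phase. In another, set against B3LYP-D3(BJ)/def2-SVP, M06-2X/def2-TZVP//B3LYP-D3(BJ)/def2-SVP raises the barrier, counted from the reactant at its lowest located minimum, by 8.7 kcal/mol; both barriers are in electronic energy in the gas phase.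

B: Does a solvent field move the barrier?

A: The calculation takes two solvents, each in two models. For the first solvent, at B3LYP-D3(BJ)/def2-SVP, in electronic energy, a conductor-like polarizable continuum model of acetonitrile in place of the gas phase raises the barrier, counted from the reactant at its lowest located minimum, by 1.3 kcal/mol. With its second model, at B3LYP-D3(BJ)/def2-SVP, in electronic energy, the SMD (solvation model based on density) continuum model of acetonitrile in place of the gas phase raises the barrier, counted from the reactant at its lowest located minimum, by 1.5 kcal/mol.

B: And the other solvent?

A: There, at B3LYP-D3(BJ)/def2-SVP, in electronic energy, a conductor-like polarizable continuum model of toluene in place of the gas phase moves the barrier, counted from the reactant at its lowest located minimum, by 0.7 kcal/mol: the two values count as about the same. In its second model, at B3LYP-D3(BJ)/def2-SVP, in electronic energy, the SMD (solvation model based on density) continuum model of toluene in place of the gas phase moves the barrier, counted from the reactant at its lowest located minimum, by 0.4 kcal/mol: the two values count as about the same.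

B: Where does the step lead?

A: The step has a -35.2 kcal/mol reaction energy in electronic energy between the minima at the two ends of the path at ωB97M-V/def2-TZVP//B3LYP-D3(BJ)/def2-SVP in the gas phase. The path shows a -39.9 kcal/mol reaction energy in electronic energy between the minima at the two ends of the path at B3LYP-D3(BJ)/def2-SVP in the gas phase.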